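In `CC(=O)/[CH:1]=[N+:4](/C)[O-:2].N#CC[N:6]=[CH2:8]>>CC(=O)[C@H:1]1[N:4](C)[O:2][N:6](CC#N)[CH2:8]1`, two bonds have to be made, C1-C8 and O2-N6. C1-N4 drops to a single bond; C8-N6 drops to a single bond too. The step drawn here, read from left to right, is a 1,3-dipolar cycloaddition of a nitrone to an imine. This way round is one of two ways in which these two partners could add; calculation alone does not settle which way such partners take in an experiment.

What has to be known before a barrier can be trusted as a number? To begin with, where the structures come from. The saddle point and the minima on both sides were optimised at B3LYP-D3(BJ)/def2-SVP, and every other level here is a single point on those geometries. At the saddle point the reacting atoms form a ring of five atoms, and the saddle's shape is exo, with the acetyl carbonyl group s-trans to the reacting C1-N4 double bond. Two questions are open: how high is the barrier, and how much does that figure depend on the level that delivers it?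

The setting, unless another is named: electronic energy, B3LYP-D3(BJ)/def2-SVP, the gas phase, with a barrier measured from the separated molecules. At the level that supplied the geometries, the calculation gives a barrier of 15.6 kcal/mol at B3LYP-D3(BJ)/def2-SVP in the gas phase, in electronic energy, above the separated molecules. The step as a whole carries a reaction energy of 3.3 kcal/mol at B3LYP-D3(BJ)/def2-SVP in the gas phase, in electronic energy, between the separate, relaxed molecules of the two sides.

What happens if only the basis set is exchanged, with B3LYP-D3(BJ)/6-31G(d) on the same geometries? The barrier entry now reads as a barrier of 15.7 kcal/mol at B3LYP-D3(BJ)/6-31G(d)//B3LYP-D3(BJ)/def2-SVP in the gas phase, in electronic energy, above the separated molecules. For the whole step there is a reaction energy of 2.3 kcal/mol at B3LYP-D3(BJ)/6-31G(d)//B3LYP-D3(BJ)/def2-SVP in the gas phase, in electronic energy, between the separate, relaxed molecules of the two sides. How large is the shift? In electronic energy in the gas phase, the change from B3LYP-D3(BJ)/def2-SVP to B3LYP-D3(BJ)/6-31G(d)//B3LYP-D3(BJ)/def2-SVP moves the barrier, counted from the separated molecules, by 0.1 kcal/mol: the two values count as about the same.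

A sceptic then exchanges the functional and the basis set at once. Take ωB97M-V/def2-TZVP to begin with: what does it return? On those geometries it returns a barrier of 21.0 kcal/mol at ωB97M-V/def2-TZVP//B3LYP-D3(BJ)/def2-SVP in the gas phase, in electronic energy, above the separated molecules. The step as a whole comes out with a reaction energy of -1.0 kcal/mol at ωB97M-V/def2-TZVP//B3LYP-D3(BJ)/def2-SVP in the gas phase, in electronic energy, between the separate, relaxed molecules of the two sides. And the shift against the level of the geometries? In electronic energy in the gas phase, the change from B3LYP-D3(BJ)/def2-SVP to ωB97M-V/def2-TZVP//B3LYP-D3(BJ)/def2-SVP raises the barrier, counted from the separated molecules, by 5.4 kcal/mol.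

One level remains to be asked, ωB97X-D/def2-TZVP. On the same geometries it returns a barrier of 22.4 kcal/mol at ωB97X-D/def2-TZVP//B3LYP-D3(BJ)/def2-SVP in the gas phase, in electronic energy, above the separated molecules. For the whole step it gives a reaction energy of 3.3 kcal/mol at ωB97X-D/def2-TZVP//B3LYP-D3(BJ)/def2-SVP in the gas phase, in electronic energy, between the separate, relaxed molecules of the two sides. What is the shift this time? In electronic energy in the gas phase, the change from B3LYP-D3(BJ)/def2-SVP to ωB97X-D/def2-TZVP//B3LYP-D3(BJ)/def2-SVP raises the barrier, counted from the separated molecules, by 6.8 kcal/mol.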